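I need two new bonds out of `C[C:3]1=[N+:5]([O-:8])CCC1.C[C:1](C)=[CH2:4]>>C[C@@:3]12CCC[N:5]1[O:8][CH2:4][C:1]2(C)C`: C3-C1 and O8-C4. Nothing has to come apart completely. C3-N5 drops to a single bond, and C1-C4 drops to a single bond as well. N5-O8 is drawn single on both sides, so the drawing gives me no change to write down for it.

The step drawn here, read from left to right, is a 1,3-dipolar cycloaddition of a nitrone to an alkene.

Now I check each partner. In `C[C:3]1=[N+:5]([O-:8])CCC1`, C3 carries a methyl group and sits in a five-membered ring with N5. N5 bears the formal plus charge and O8 bears the formal minus charge. In `[CH2:4]=[C:1](C)C`, C1 carries two methyl groups and C4 is a methylene end. The labels fix the pairing: C3 goes to C1, and O8 goes to C4. I commit to that and draw the result. The product `C[C:1]1(C)[CH2:4][O:8][N:5]2CCC[C@:3]21C` has two five-membered rings and no formal charges. In it, C1 has four carbon neighbours. C3 has three carbon neighbours plus N5. O8 sits between N5 and C4.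

That settles the connectivity. The structures alone give me no energies, so I need the calculation for the rest. What follows is electronic energy at B3LYP-D3(BJ)/def2-SVP in the gas phase, with each barrier counted from the complex of the two partners, wherever nothing else is named. Bond orders are Wiberg bond orders in the IAO basis.

I keep my eyes on C3 and C1, and on O8 and C4: once 49% of the stretch of the path in which the bonds change lies behind, the electronic energy at B3LYP-D3(BJ)/def2-SVP in the gas phase has come to 22.9 kcal/mol above the complex of the two partners; C3-C1 measures 2.28 Å (bond order 0.35), O8-C4 measures 2.02 Å (0.39).

Where does the transition state lie? The transition state is reached at 53% of the stretch of the path in which the bonds change.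

How high is the barrier? The calculation gives a barrier that comes to 23.1 kcal/mol in electronic energy above the complex of the two partners at B3LYP-D3(BJ)/def2-SVP in the gas phase. Beside it stands a barrier that comes to 26.4 kcal/mol in electronic energy above the complex of the two partners at ωB97M-V/def2-TZVP//B3LYP-D3(BJ)/def2-SVP in the gas phase.

How far have the two forming bonds come at the transition state? At the transition state the two forming bonds stand, on average, at 44% of their change in bond order; under 40% counts as early and over 60% as late, so it is central; the per cent of the stretch measures something else, the place on the way.

The path has a single stage.

I turn back to C3-C1 and O8-C4 and read them at one further place: once 76% of the stretch of the path in which the bonds change lies behind, the electronic energy at B3LYP-D3(BJ)/def2-SVP in the gas phase has come to 15.1 kcal/mol above the complex of the two partners; C3-C1 measures 1.99 Å (bond order 0.69), O8-C4 measures 1.73 Å (0.74).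

At 76% of that stretch the path is not yet at its end: the energy there lies 24.4 kcal/mol above the minimum at the product end of the path. The step as a whole has a reaction energy of -9.3 kcal/mol in electronic energy between the minima at the two ends of the path at B3LYP-D3(BJ)/def2-SVP in the gas phase.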